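`COC[C:9]1=[C:6](C(F)(F)F)[C@@H:5]2CC[C@H:2]1[C:1]2=[O:3]`

C5-C1 and C2-C1 have to break in `COC[C:9]1=[C:6](C(F)(F)F)[C@@H:5]2CC[C@H:2]1[C:1]2=[O:3]>>COC[C:9]1=[CH:2]CC[CH:5]=[C:6]1C(F)(F)F.[C-:1]#[O+:3]`. No pair of atoms that stood apart in the reactant is joined in the products. As drawn, from left to right, this step is a cheletropic loss of carbon monoxide from a cyclic ketone to a diene.

Read the reactant atom by atom. C1 is a carbonyl carbon: it carries O3, it is bonded to C5 and to C2, and it has no other partner. The reactant holds a six-membered carbon ring with two methylene groups in it. From C2 that ring runs on to C9, C6 and C5, and the two methylene groups lead back to C2. So C1 spans the ring as a one-atom bridge between C5 and C2. C9 bears the methoxymethyl group, C6 bears the trifluoromethyl group, and the drawn double bond joins C9 and C6.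

The six-membered ring stays in the diene on the product side. There C5-C6 rises to a double bond, C9-C2 rises to a double bond, and C6-C9 drops to a single bond. C1 and O3 leave as carbon monoxide, and C1-O3 rises to a triple bond, drawn with a formal negative charge on C1 and a formal positive charge on O3.

What stays open is how the two breaks relate to each other, where the transition state lies, and how high it stands. Energies and bond orders enter here. Unless something else is named, barriers are counted from the minimum at the reactant end of the path and given in electronic energy, in the gas phase, at B3LYP-D3(BJ)/def2-SVP. The bond orders are of Wiberg's kind, in the IAO basis.

The bonds to watch along the path are C5-C1 and C2-C1. In the calculation, at 27% of the stretch of the path in which the bonds change, the electronic energy at B3LYP-D3(BJ)/def2-SVP in the gas phase is 26.1 kcal/mol above the minimum at the reactant end of the path, with C5-C1 at 1.85 Å (bond order 0.69), C2-C1 at 1.87 Å (0.66).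

Do these two bonds go one after the other, or do they change as a pair? Along the path C2-C1 and C5-C1 change together. C2-C1 reaches half of its change at 44% of the stretch of the path in which the bonds change, and C5-C1 reaches half of its change at 46% of that stretch. The path runs in one stage.

Where does the transition state lie? The transition state lies at 50% of the stretch of the path in which the bonds change.

How high does it stand? The calculation gives a 34.6 kcal/mol barrier at B3LYP-D3(BJ)/def2-SVP in the gas phase, in electronic energy, above the minimum at the reactant end of the path. Beside it stands a 37.5 kcal/mol barrier at ωB97M-V/def2-TZVP//B3LYP-D3(BJ)/def2-SVP in the gas phase, in electronic energy, above the minimum at the reactant end of the path.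

How far have the two bonds to C1 come at that saddle point? The two breaking bonds have made 57% of their change in bond order at the transition state, on average: by that measure (under 40% early, over 60% late) it is central; where it lies on the way, in per cent of the stretch, is another measure.

Now C5-C1 and C2-C1 once more. On the computed path, at 99% of the stretch of the path in which the bonds change, the electronic energy at B3LYP-D3(BJ)/def2-SVP in the gas phase is 19.4 kcal/mol above the minimum at the reactant end of the path, with C5-C1 at 2.63 Å (bond order 0.05), C2-C1 at 2.62 Å (0.06).

The path goes on beyond the point at 99% of that stretch: the energy there is still 11.7 kcal/mol above the minimum at the product end of the path. For the whole step the calculation finds a 7.7 kcal/mol reaction energy at B3LYP-D3(BJ)/def2-SVP in the gas phase, in electronic energy, between the minima at the two ends of the path.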